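Let us put the step on the board and look first at what stands around the reacting atoms: `O=[C:10]1[C@H:5]2[CH:9]=[C:11](C(F)(F)F)[C@@H:6]([O:2]1)[CH:1]=[C:8]2Br>>O=[C:10]=[O:2].FC(F)(F)[c:11]1[cH:9][cH:5][c:8](Br)[cH:1][cH:6]1`. C5 holds the carbonyl carbon C10 and is bonded to C8, which bears the bromine. C6 holds the ring oxygen O2 and is bonded to C11, which bears the trifluoromethyl group. Each of these two bridgehead carbons also carries one hydrogen. Now we compare the two sides. C5-C10 and C6-O2 break, and C10 leaves still bonded to O2 as carbon dioxide. The ring of six carbons that carries the bromine and the trifluoromethyl group is a benzene ring on the right.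

As drawn, from left to right, this step is a retro-Diels-Alder loss of carbon dioxide from the bicyclic adduct of a 2-pyrone and an alkyne.

From the structures the forecaster reasoned that gaining the aromatic ring and releasing carbon dioxide should outweigh the two sigma bonds that are lost. It expected the electronic energy to fall over the step. It reasoned that the ring forming along the way should compensate for the bonds being broken throughout the climb, so that the barrier should lie below the cost of cleaving one sigma bond. It thought that the trifluoromethyl group and the bromine should stabilize a polarized saddle point and lower the barrier.

One convention goes on the board first: what follows is electronic energy at ωB97M-V/def2-TZVP on geometries from B3LYP-D3(BJ)/def2-SVP in the gas phase, with each barrier counted from the reactant at its lowest located minimum, wherever nothing else is named. How high is the climb? The calculation gives a barrier of 19.7 kcal/mol at ωB97M-V/def2-TZVP//B3LYP-D3(BJ)/def2-SVP in the gas phase, in electronic energy, above the reactant at its lowest located minimum. The blind forecast of 26.0 kcal/mol for the barrier in electronic energy above the reactant at its lowest located minimum at ωB97M-V/def2-TZVP//B3LYP-D3(BJ)/def2-SVP in the gas phase came out 6.3 kcal/mol too high.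

Let us walk through the kinds of energy, starting from that bare electronic number. With zero-point energy included, we have a barrier of 17.9 kcal/mol at ωB97M-V/def2-TZVP//B3LYP-D3(BJ)/def2-SVP in the gas phase, in electronic energy with zero-point energy, above the reactant at its lowest located minimum. The enthalpy of activation is the enthalpy difference between the saddle point and the reactant. For this quantity we write down a barrier of 18.0 kcal/mol at ωB97M-V/def2-TZVP//B3LYP-D3(BJ)/def2-SVP in the gas phase, in enthalpy, above the reactant at its lowest located minimum. Free energy comes next, as a barrier of 17.6 kcal/mol at ωB97M-V/def2-TZVP//B3LYP-D3(BJ)/def2-SVP in the gas phase, in free energy (harmonic, 1 atm), above the reactant at its lowest located minimum. Treating the low modes and the standard state as well, we arrive at a barrier of 17.6 kcal/mol at ωB97M-V/def2-TZVP//B3LYP-D3(BJ)/def2-SVP in the gas phase, in free energy (low modes after Grimme, 1 M), above the reactant at its lowest located minimum.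

Now we keep the structures and change the method. Level after level on the same structures (the saddle point and the minima on both sides, from B3LYP-D3(BJ)/def2-SVP), the barrier in electronic energy above the reactant at its lowest located minimum in the gas phase reads 15.0 kcal/mol at B3LYP-D3(BJ)/def2-SVP, 14.4 kcal/mol at B3LYP-D3(BJ)/6-31G(d), 13.3 kcal/mol at B3LYP-D3(BJ)/def2-TZVP, 21.1 kcal/mol at M06-2X/6-31G(d) and 19.7 kcal/mol at ωB97M-V/def2-TZVP. On the board beside them, set against B3LYP-D3(BJ)/def2-SVP, M06-2X/6-31G(d)//B3LYP-D3(BJ)/def2-SVP raises the barrier, counted from the reactant at its lowest located minimum, by 6.1 kcal/mol; both barriers are in electronic energy in the gas phase.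

Last of all, the barrier, counted from the reactant at its lowest located minimum, moves by 0.4 kcal/mol on the way from the gas phase into the SMD (solvation model based on density) continuum model of acetonitrile, at B3LYP-D3(BJ)/def2-SVP, in electronic energy: the two values count as about the same.

Where does the step lead? The path ends with a -48.5 kcal/mol reaction energy at ωB97M-V/def2-TZVP//B3LYP-D3(BJ)/def2-SVP in the gas phase, in electronic energy, between the minima at the two ends of the path. The separated products give a -45.8 kcal/mol reaction energy at ωB97M-V/def2-TZVP//B3LYP-D3(BJ)/def2-SVP in the gas phase, in electronic energy, between the separate, relaxed molecules of the two sides. The blind forecast of -42.0 kcal/mol for the reaction energy in electronic energy between the separate, relaxed molecules of the two sides at ωB97M-V/def2-TZVP//B3LYP-D3(BJ)/def2-SVP in the gas phase came out 3.8 kcal/mol too high.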